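Let us start from the bonds in `F/[CH:10]=[CH:9]/[CH:11]=[CH:5]\[CH:6]=[CH:1]/[CH2:3]c1ccccc1>>F[CH2:10]\[CH:9]=[CH:11]/[CH:5]=[CH:6]\[CH:1]=[CH:3]/c1ccccc1`: H3-C3 breaks and H3-C10 forms. C3 carries the phenyl ring, C10 carries the fluorine, and H3 has to travel between these two carbons, the two ends of the chain. Along that chain the drawing also changes: C3-C1, C6-C5 and C11-C9 each rise to a double bond, while C1-C6, C5-C11 and C9-C10 each drop to a single bond.

The step drawn here, read from left to right, is a [1,7]-sigmatropic hydrogen shift.

So we ask two things at the board. How high is the barrier of this step? And what becomes of that number when we change the kind of energy, the level of theory or the medium?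

We need a convention before we can talk about height: barriers are counted from the reactant at its lowest located minimum; unless something else is named they are given in electronic energy, in the gas phase, at ωB97M-V/def2-TZVP//B3LYP-D3(BJ)/def2-SVP. For our saddle point the calculation has a barrier in electronic energy above the reactant at its lowest located minimum at ωB97M-V/def2-TZVP//B3LYP-D3(BJ)/def2-SVP in the gas phase that comes to 28.6 kcal/mol.

Now we walk through the kinds of energy. Our next stop is a barrier in electronic energy with zero-point energy above the reactant at its lowest located minimum at ωB97M-V/def2-TZVP//B3LYP-D3(BJ)/def2-SVP in the gas phase that comes to 25.9 kcal/mol. The enthalpy of activation is the enthalpy of the saddle point minus the enthalpy of the reactant. For this step we have a barrier in enthalpy above the reactant at its lowest located minimum at ωB97M-V/def2-TZVP//B3LYP-D3(BJ)/def2-SVP in the gas phase that comes to 25.0 kcal/mol. Then comes a barrier in free energy (harmonic, 1 atm) above the reactant at its lowest located minimum at ωB97M-V/def2-TZVP//B3LYP-D3(BJ)/def2-SVP in the gas phase that comes to 29.0 kcal/mol. Treating the low modes in the other way, we arrive at a barrier in free energy (low modes after Grimme, 1 atm) above the reactant at its lowest located minimum at ωB97M-V/def2-TZVP//B3LYP-D3(BJ)/def2-SVP in the gas phase that comes to 27.8 kcal/mol. Changing the standard state, we write down a barrier in free energy (low modes after Grimme, 1 M) above the reactant at its lowest located minimum at ωB97M-V/def2-TZVP//B3LYP-D3(BJ)/def2-SVP in the gas phase that comes to 27.8 kcal/mol.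

Now we keep the structures and change the level of theory. On the geometries optimised at B3LYP-D3(BJ)/def2-SVP, the saddle point's and those of the minima on both sides, the barrier in electronic energy above the reactant at its lowest located minimum in the gas phase comes to 21.7 kcal/mol at B3LYP-D3(BJ)/def2-SVP, 29.4 kcal/mol at B3LYP/6-31G(d), 26.6 kcal/mol at M06-2X/6-31G(d), 22.8 kcal/mol at PBE0-D3(BJ)/def2-TZVP and 28.6 kcal/mol at ωB97M-V/def2-TZVP. We can set two of these against the level of the geometries, one at a time. In electronic energy in the gas phase, the change from B3LYP-D3(BJ)/def2-SVP to B3LYP/6-31G(d)//B3LYP-D3(BJ)/def2-SVP raises the barrier, counted from the reactant at its lowest located minimum, by 7.7 kcal/mol. In electronic energy in the gas phase, the change from B3LYP-D3(BJ)/def2-SVP to M06-2X/6-31G(d)//B3LYP-D3(BJ)/def2-SVP raises the barrier, counted from the reactant at its lowest located minimum, by 4.9 kcal/mol.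

The medium is the last thing on our board. Going from the gas phase to the SMD (solvation model based on density) continuum model of acetonitrile at B3LYP-D3(BJ)/def2-SVP, in electronic energy, moves the barrier, counted from the reactant at its lowest located minimum, by 0.8 kcal/mol, which counts as about the same, and going from the gas phase to the SMD (solvation model based on density) continuum model of toluene at B3LYP-D3(BJ)/def2-SVP, in electronic energy, moves the barrier, counted from the reactant at its lowest located minimum, by 0.5 kcal/mol, which counts as about the same.

Where does the step lead? The step has a reaction energy in electronic energy between the minima at the two ends of the path at ωB97M-V/def2-TZVP//B3LYP-D3(BJ)/def2-SVP in the gas phase that comes to -2.0 kcal/mol.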